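In the bromo member, drawn as `Br[C:1]([CH:5]=[CH2:4])=[CH2:3].Fc1ccc(C[CH:2]=[O:9])cc1>>Fc1ccc(C[C@@H:2]2[CH2:3][C:1](Br)=[CH:5][CH2:4][O:9]2)cc1`, the aldehyde `[O:9]=[CH:2]Cc1ccc(F)cc1` offers its carbonyl carbon C2, which bears a hydrogen and a methylene group linked to a fluorophenyl ring. This partner stays the same in all four members. The diene `[CH2:4]=[CH:5][C:1](=[CH2:3])Br` has two methylene ends, C3 attached to C1 and C4 attached to C5. C5 bears a hydrogen, and C1 bears the bromine atom. Two bonds form, C3-C2 and C4-O9. C3-C1 and C5-C4 drop to single bonds, C1-C5 rises to a double bond, and C2-O9 drops to a single bond. The product `Fc1ccc(C[C@@H:2]2[CH2:3][C:1](Br)=[CH:5][CH2:4][O:9]2)cc1` contains a six-membered ring made up of C2, C3, C1, C5, C4 and O9. At the transition state of each member the reacting atoms form a ring of six atoms.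

Only the group on C1 varies, and it stands one bond from C3 and two bonds from C4. The other dienes are `[CH2:4]=[CH:5][C:1](=[CH2:3])C` with a methyl group, `[CH2:4]=[CH:5][C:1](=[CH2:3])C(F)(F)F` with a trifluoromethyl group and `[CH2:4]=[CH:5][C:1](=[CH2:3])C=O` with a formyl group. The bromo member attaches a halogen atom directly to C1, while the other three attach a carbon. That carbon has four single bonds in the methyl and trifluoromethyl groups and a double bond to oxygen in the formyl group.

The forecaster reasoned that the group on C1 would rank the barriers through its effect on the electron density of the diene and on positive character at C1. The forecaster expected that a methyl group would donate density and steady that positive character, so the methyl member should have the lowest barrier. The forecaster judged that bromine would withdraw through its bond yet return lone-pair density to C1, and that the bromo member would come next. A trifluoromethyl group should withdraw strongly and give nothing back, and that should put the barrier clearly above the bromo member. A formyl group should pull density out of the diene and work against positive charge at C1, and the forecaster expected that this mismatch with the aldehyde would give the highest barrier.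

Here the level is ωB97M-V/def2-TZVP//B3LYP-D3(BJ)/def2-SVP in the gas phase, energies are told in electronic energy and a barrier is measured from the separated molecules, save where something else is named. Each member's transition state is the exo one; the endo paths are not compared here. The blind forecast that the barriers would rise in the order the methyl member, the bromo member, the trifluoromethyl member and the formyl member stays open: the calculation does not settle it: in rising order of the barrier in electronic energy above the separated molecules at ωB97M-V/def2-TZVP//B3LYP-D3(BJ)/def2-SVP in the gas phase: the bromo member, 23.5 kcal/mol, and the formyl member, 23.5 kcal/mol, and the trifluoromethyl member, 24.0 kcal/mol, and the methyl member, 24.2 kcal/mol, about the same. The calculation puts the spread at a range of 0.7 kcal/mol between the lowest and the highest value of the barrier in electronic energy above the separated molecules at ωB97M-V/def2-TZVP//B3LYP-D3(BJ)/def2-SVP in the gas phase in the series.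

Which other quantity changes from member to member? The reaction energy is one candidate: in rising order of the reaction energy in electronic energy between the separate, relaxed molecules of the two sides at ωB97M-V/def2-TZVP//B3LYP-D3(BJ)/def2-SVP in the gas phase: the formyl member, -32.6 kcal/mol, and the trifluoromethyl member, -31.8 kcal/mol, about the same; the bromo member, -29.7 kcal/mol, and the methyl member, -29.0 kcal/mol, about the same.

Next comes the transition state itself, where the charges are IAO charges and the bond orders are of Wiberg's kind, in the IAO basis, at B3LYP-D3(BJ)/def2-SVP. The transition state is central in all four members. On average the two forming bonds stand at 41% of their change in bond order at the transition state of the bromo member, and on average the two forming bonds stand at 40% of their change in bond order at the transition state of the methyl member. For the two remaining members, on average the two forming bonds stand at 41% of their change in bond order at the transition state of the trifluoromethyl member, and on average the two forming bonds stand at 40% of their change in bond order at the transition state of the formyl member.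

How evenly do C3-C2 and C4-O9 change? The optimised structures have a synchronicity of 0.83 at the transition state of the bromo member, a synchronicity of 0.89 at the transition state of the trifluoromethyl member and a synchronicity of 0.87 at the transition state of the formyl member. The methyl member has a synchronicity of 0.80 at the transition state of the methyl member, and at the transition state of the methyl member, C4-O9 is less advanced than C3-C2.

Charge is another quantity to compare. The methylene end beside C1 shows -0.30 e on C3 at the transition state of the bromo member, -0.30 e on C3 at the transition state of the methyl member and -0.29 e on C3 at the transition state of the trifluoromethyl member. The formyl member, with its carbonyl group on C1, has -0.27 e on C3 at the transition state of the formyl member. The oxygen of the aldehyde shows -0.45 e on O9 at the transition state of the bromo member and -0.46 e on O9 at the transition state of the methyl member. Its counterparts in the remaining members are -0.43 e on O9 at the transition state of the trifluoromethyl member and -0.43 e on O9 at the transition state of the formyl member.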